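In `Oc1ccc(/C=C/C(NC[CH:7]OC(=O)/C=C/c2ccc(c(c2)O)O)=O)cc1O.[CH:2](=[CH2:6])C#N>>C(=O)(/C=C/c1ccc(O)c(c1)O)O[C@@H:7]([CH2:6][CH:2]C#N)CNC(/C=C/c1ccc(c(c1)O)O)=O`, C7 of the substrate carries the ester oxygen and a neighbouring methylene group that bears the amide nitrogen. C6 is the unsubstituted methylene end of the acrylonitrile double bond, and C2 carries the cyano group. The drawing shows an attack of a carbon radical on an alkene that carries an acceptor group. One bond forms, C7-C6, and C6-C2 falls to a single bond.

The forecaster reasoned that a lone pair on the ester oxygen would make the radical at C7 nucleophilic. It reasoned that the cyano group would lower the acceptor orbital of the alkene, so that the polar match should favour attack at C6. The step was expected to be clearly exothermic, since a carbon-carbon sigma bond would form at the expense of a pi bond. The forecaster concluded that the transition state should be early, with a long forming bond.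

The calculation gives C7-C6 measuring 2.32 Å at the saddle, alongside C6-C2 measuring 1.35 Å at the transition state. On the length of the forming bond, the forecast of 2.29 Å for C7-C6 turned out 0.03 Å too short. The same two bonds also appear with a C7-C6 length of 1.54 Å at the path's product end and C6-C2 measuring 1.49 Å at the end of the path.

For the height of the barrier, the forecaster thought that the two catechol-bearing cinnamoyl arms could hold the acrylonitrile through dispersion, stacking and weak contacts. It reasoned that some of that binding would be lost as the alkene reoriented toward C7. That loss should raise the barrier above the intrinsic electronic value. The forecaster also expected the tighter transition state to cost vibrational entropy.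

The neural network potential OrbMol v2 provided both geometries and energies. Barriers start from the partners' complex, as gas-phase free energy (low modes after Grimme, at 298 K and 1 atm). The step has an 8.0 kcal/mol barrier. The blind forecast of 10.0 kcal/mol for the barrier proved 2.0 kcal/mol too high. The balance of the step is a -22.4 kcal/mol reaction energy, between the path's two minima. A single arrangement and conformer of the partners was followed, and a lower one is not ruled out. The potential aims to copy ωB97M-V in def2-TZVPD.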